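Let us start with what the forecaster has in front of it, and what is kept from it. It sees the drawn reaction, `C1COC([C:8]([CH2:7][CH2:5][CH:4]=[CH2:2])=[CH2:3])O1>>C1COC([C:8](=[CH2:7])[CH2:3][CH2:2][CH:4]=[CH2:5])O1`, the list of bonds that change, the shape asked for, and the method; it sees no number from the calculation. We stand at the board with the same drawing for the moment.

We read the chain off the labels. C2 is a terminal methylene carbon, doubly bonded to C4. C4 is joined to C5, C5 to C7, and C7 to C8. C8 carries the dioxolane ring, a ring of five atoms, and is doubly bonded to the other terminal methylene carbon, C3. In the step, C2-C3 forms and C5-C7 breaks. In the drawing C4-C5 rises to a double bond and C7-C8 rises to a double bond. C2-C4 drops to a single bond, and C8-C3 drops to a single bond. The reacting atoms form a ring of six atoms at the saddle point, and the shape asked about is the boat. If we write out the product without its labels we get `C=CCCC(=C)C1OCCO1`, and the reactant is `C=CCCC(=C)C1OCCO1`.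

Now the reasoning from the structures alone. The forecaster reasoned that the product is again a diene of the same kind with the acetal group on an internal alkene carbon. It reasoned that the two ends of the path should therefore lie close in energy, so the transition state should be central. The forming and the breaking bond were expected to have similar lengths there. The forecaster thought that the acetal-bearing part of the array might keep partial bonding slightly better, so it expected C5-C7 to be a little shorter than C2-C3. On the barrier, the forecaster argued that the boat would eclipse the two allyl parts and would bring C4 and C8 close. It expected this to cost energy relative to a staggered arrangement. The forecaster judged that an oxygen-bearing saturated carbon on C8 would give only weak stabilisation, and it expected this to trim the barrier slightly.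

We turn to the calculation, geometry first. As for the course of the path, the path runs in one stage. The bond that has to open starts as an ordinary single bond, with C5-C7 at 1.55 Å at the reactant end of the path. At the saddle point the optimised structure has C2-C3 at 2.17 Å at the transition state. For this new bond, the forecast of 2.12 Å for C2-C3 was 0.05 Å too short, which counts as a hit. Across the six-atom ring we find C5-C7 at 2.17 Å. The forecast of 2.05 Å for C5-C7 was 0.12 Å too short, which counts as a hit.

Next we ask how far the bonding has come, and for that we need a convention: the charges are IAO charges and the bond orders are of Wiberg's kind, in the IAO basis, at B3LYP-D3(BJ)/def2-SVP. The two partial bonds show a C2-C3 bond order of 0.43 at the transition state and a C5-C7 bond order of 0.43. In the unsubstituted allyl part we read a C4-C5 bond order of 1.46 and a C2-C4 bond order of 1.46. In the part around C8 we read a C7-C8 bond order of 1.43 and a C8-C3 bond order of 1.43. Expressed as progress, C2-C3 has made 44% of its change in bond order, and C5-C7 has made 57% of its change in bond order. Then on average the two forming and breaking bonds stand at 50% of their change in bond order. On where the saddle point lies along the path, the blind forecast that the transition state would be central holds: the transition state is central.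

What remains is the height of the climb. Before we write an energy on the board we fix how it is counted: barriers are counted from the minimum at the reactant end of the path; unless something else is named they are given in free energy (harmonic, 1 atm), in the gas phase, at ωB97M-V/def2-TZVP//B3LYP-D3(BJ)/def2-SVP. The two ends of the path are separated by a -0.5 kcal/mol reaction energy in free energy (harmonic, 1 atm) between the minima at the two ends of the path at ωB97M-V/def2-TZVP//B3LYP-D3(BJ)/def2-SVP in the gas phase. Through the boat, the computed climb is a 43.4 kcal/mol barrier in free energy (harmonic, 1 atm) above the minimum at the reactant end of the path at ωB97M-V/def2-TZVP//B3LYP-D3(BJ)/def2-SVP in the gas phase. Against that number, the blind forecast of 41.0 kcal/mol for the barrier in free energy (harmonic, 1 atm) above the minimum at the reactant end of the path at ωB97M-V/def2-TZVP//B3LYP-D3(BJ)/def2-SVP in the gas phase was 2.4 kcal/mol too low.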